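`Br[c:5]1[cH:9][cH:6]o[cH:8]1.C[C:7](c1ncco1)=[S:4]`

We need two new bonds, C8-C7 and C6-S4, and we read them off the step as drawn: `Br[c:5]1[cH:9][cH:6]o[cH:8]1.C[C:7](c1ncco1)=[S:4]>>C[C@@:7]1(c2ncco2)[C@@H:8]2O[C@@H:6]([CH:9]=[C:5]2Br)[S:4]1`. No bond breaks outright in this drawing. Then C7-S4 drops to a single bond, C8-C5 drops to a single bond, C9-C6 drops to a single bond, and C5-C9 rises to a double bond. In the bromofuran, C8 and C6 are the two ring carbons joined to oxygen, and C5 carries the bromine. In the thiocarbonyl compound, C7 carries the methyl group and the oxazole ring. In the product the oxygen still bridges C8 and C6, and the bromine stays on C5. As drawn, from left to right, this step is a hetero-Diels-Alder reaction of a diene with a thiocarbonyl compound.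

The saddle point and the minima on both sides were optimised at B3LYP-D3(BJ)/def2-SVP, and each other level we name is a single point on those geometries. At the saddle point the reacting atoms form a ring of six atoms, and the shape is exo. Two questions stay open for us. How high does the saddle point stand at the level of its own geometry? And what numbers come at ωB97X-D/def2-SVP and then at ωB97X-D/def2-TZVP?

Unless something else is named, an energy here is an electronic energy at B3LYP-D3(BJ)/def2-SVP in the gas phase and a barrier is counted from the separated molecules. We start at home, where the calculation gives a barrier of 8.1 kcal/mol in electronic energy above the separated molecules at B3LYP-D3(BJ)/def2-SVP in the gas phase. Now we hold the basis set and exchange the functional. That single point yields a barrier of 10.5 kcal/mol in electronic energy above the separated molecules at ωB97X-D/def2-SVP//B3LYP-D3(BJ)/def2-SVP in the gas phase. Then we keep this functional and exchange the basis set. For this last single point we write down a barrier of 14.0 kcal/mol in electronic energy above the separated molecules at ωB97X-D/def2-TZVP//B3LYP-D3(BJ)/def2-SVP in the gas phase.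

Now we look at the two ends of the path, in the same sequence of levels. The geometry's own level gives a reaction energy of -7.2 kcal/mol in electronic energy between the separate, relaxed molecules of the two sides at B3LYP-D3(BJ)/def2-SVP in the gas phase. Beside it we write a reaction energy of -11.1 kcal/mol in electronic energy between the separate, relaxed molecules of the two sides at ωB97X-D/def2-SVP//B3LYP-D3(BJ)/def2-SVP in the gas phase. The third entry on the board is a reaction energy of -8.3 kcal/mol in electronic energy between the separate, relaxed molecules of the two sides at ωB97X-D/def2-TZVP//B3LYP-D3(BJ)/def2-SVP in the gas phase.

Back to the saddle point, where we set each single point against the geometry's own level. Taking the exchanged functional, from B3LYP-D3(BJ)/def2-SVP to ωB97X-D/def2-SVP//B3LYP-D3(BJ)/def2-SVP the barrier, counted from the separated molecules, rises by 2.4 kcal/mol; both barriers are in electronic energy in the gas phase. With the exchanged basis set as well, from B3LYP-D3(BJ)/def2-SVP to ωB97X-D/def2-TZVP//B3LYP-D3(BJ)/def2-SVP the barrier, counted from the separated molecules, rises by 5.9 kcal/mol; both barriers are in electronic energy in the gas phase.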